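A: Two reactions as drawn: the cyano member `C[C:9]([CH3:8])=[C:5](C)[CH-:7][N+:10]#[C:1]C#N>>C[C:9](=[CH2:8])/[C:5](C)=[CH:7]\[N:10]=[CH:1]\C#N` and the methoxymethyl member `COC[C:1]#[N+:10][CH-:7][C:5](C)=[C:9](C)[CH3:8]>>COC/[CH:1]=[N:10]/[CH:7]=[C:5](/C)[C:9](C)=[CH2:8]`. In one, C1 carries the cyano group; in the other, C1 carries the methoxymethyl group. C1 is the carbon attached to N10, which bears the formal positive charge, and N10 is attached to C7, which bears the formal negative charge.

B: Which bonds are at stake?

A: H8 sits on C8, a methyl carbon on C9, and moves across to C1. H8-C8 breaks and H8-C1 forms. Along the chain, C8-C9 rises to a double bond, C5-C7 rises to a double bond, C9-C5 drops to a single bond and C1-N10 drops from a triple to a double bond.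

B: The group that varies stands on an atom that gains a bond, the one that receives H8. Everything else in the two molecules is identical as drawn. What does the swap do to the barrier? And what does each transition state look like?

A: The energies need a convention: the level is ωB97M-V/def2-TZVP//B3LYP-D3(BJ)/def2-SVP in the gas phase, the energies are given in electronic energy and a barrier is counted from the reactant at its lowest located minimum, unless something else is named. Going from the cyano member to the methoxymethyl member lowers the barrier in electronic energy above the reactant at its lowest located minimum at ωB97M-V/def2-TZVP//B3LYP-D3(BJ)/def2-SVP in the gas phase by 1.6 kcal/mol, from 16.6 kcal/mol to 15.0 kcal/mol.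

B: On to the transition states. The group stands on C1. The bond to ask about is H8-C1, then H8-C8. How long are they in each member?

A: In the optimised structures, H8-C8 at the transition state of the cyano member, 1.29 Å, is shorter than H8-C1, 1.44 Å, and H8-C1 at the transition state of the methoxymethyl member, 1.43 Å, is longer than H8-C8, 1.29 Å. Bond orders are Wiberg bond orders in the IAO basis, at B3LYP-D3(BJ)/def2-SVP.

B: How far has each bond come in the cyano member?

A: At the transition state of the cyano member, H8-C8 and H8-C1 are about equally far along.

B: And in the methoxymethyl member?

A: H8-C8 and H8-C1 are about equally far along at the transition state of the methoxymethyl member.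

B: Set side by side, what do the two transition states show?

A: Side by side, the two members are about the same in the H8-C1 distance, the H8-C8 distance, the share of its change in bond order that H8-C1 has made and the share of its change in bond order that H8-C8 has made, all at the transition state.

B: Where on the path does each one stand?

A: The transition state is central in both members.

B: And where does the step end? The drawn products carry the former H8 on C1 and a methylene end at C8. How do their energies stand?

A: The cyano member has a reaction energy for the cyano member of -24.3 kcal/mol in electronic energy between the reactant and the product, each at its lowest located minimum at ωB97M-V/def2-TZVP//B3LYP-D3(BJ)/def2-SVP in the gas phase. The methoxymethyl member has a reaction energy for the methoxymethyl member of -25.3 kcal/mol in electronic energy between the reactant and the product, each at its lowest located minimum at ωB97M-V/def2-TZVP//B3LYP-D3(BJ)/def2-SVP in the gas phase.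

B: One last look: what about the barriers at the level of the geometries?

A: There, the barrier in electronic energy above the reactant at its lowest located minimum at B3LYP-D3(BJ)/def2-SVP in the gas phase for the methoxymethyl member, 12.0 kcal/mol, is lower than that for the cyano member, 13.9 kcal/mol.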